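As drawn, the nucleophile `[SH-:3]` is a sulfur anion, S3, that carries one hydrogen and nothing else. Its partner `C[S+:4](C)[CH3:9]` is a cation whose sulfur S4 bears three methyl groups, and C9 is one of them: a carbon with three hydrogens and S4 as its only heavy neighbour. In the step `[SH-:3].C[S+:4](C)[CH3:9]>>[SH:3][CH3:9].C[S:4]C` the bond S3-C9 forms and the bond C9-S4 breaks, which leaves two neutral molecules, `CS` and `CSC`.

From these structures the forecaster expected an easy displacement. It reasoned that a methyl carbon should leave the approach of the nucleophile open. The forecaster argued that a cationic sulfur departing as a neutral sulfide should assist the cleavage, and that a soft sulfur anion should suit a soft carbon centre. The forecaster thought that the polar medium would add to the barrier by stabilising the separated ions against the transition state. For the reaction energy it reasoned that anion and cation would cancel their charges, and that the medium would offset this only partly.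

A convention is needed at this point: what follows is electronic energy at ωB97M-V/def2-TZVP on geometries from B3LYP-D3(BJ)/ma-def2-SVP (with p functions on hydrogen) in a conductor-like polarizable continuum model of acetonitrile wherever nothing else is named, with each barrier counted from the separated molecules; the geometries were optimised in that medium too. For the saddle point the calculation gives a barrier of 17.3 kcal/mol in electronic energy above the separated molecules at ωB97M-V/def2-TZVP//B3LYP-D3(BJ)/ma-def2-SVP (with p functions on hydrogen) in a conductor-like polarizable continuum model of acetonitrile. The blind forecast of 10.0 kcal/mol for the barrier in electronic energy above the separated molecules at ωB97M-V/def2-TZVP//B3LYP-D3(BJ)/ma-def2-SVP (with p functions on hydrogen) in a conductor-like polarizable continuum model of acetonitrile came out 7.3 kcal/mol too low. Across the whole step the two sides are separated by a reaction energy of -21.0 kcal/mol in electronic energy between the separate, relaxed molecules of the two sides at ωB97M-V/def2-TZVP//B3LYP-D3(BJ)/ma-def2-SVP (with p functions on hydrogen) in a conductor-like polarizable continuum model of acetonitrile. As to the thermochemistry, the blind forecast of -35.0 kcal/mol for the reaction energy in electronic energy between the separate, relaxed molecules of the two sides at ωB97M-V/def2-TZVP//B3LYP-D3(BJ)/ma-def2-SVP (with p functions on hydrogen) in a conductor-like polarizable continuum model of acetonitrile came out 14.0 kcal/mol too low.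

The same saddle point can be quoted in other kinds of energy. With the vibrational ground state included, going from electronic energy to electronic energy with zero-point energy at B3LYP-D3(BJ)/ma-def2-SVP (with p functions on hydrogen) in a conductor-like polarizable continuum model of acetonitrile moves the barrier, counted from the separated molecules, by 0.4 kcal/mol, which counts as about the same. The thermal terms come next: going from electronic energy to enthalpy at B3LYP-D3(BJ)/ma-def2-SVP (with p functions on hydrogen) in a conductor-like polarizable continuum model of acetonitrile moves the barrier, counted from the separated molecules, by 0.3 kcal/mol, which counts as about the same. With the entropy term, going from electronic energy to free energy (harmonic, 1 atm) at B3LYP-D3(BJ)/ma-def2-SVP (with p functions on hydrogen) in a conductor-like polarizable continuum model of acetonitrile raises the barrier, counted from the separated molecules, by 5.9 kcal/mol. The treatment of low modes after Grimme places each vibration's entropy between that of a harmonic oscillator and that of a free rotor, closer to the rotor the softer the vibration is, while zero-point energy and enthalpy stay harmonic. With this treatment, going from electronic energy to free energy (low modes after Grimme, 1 atm) at B3LYP-D3(BJ)/ma-def2-SVP (with p functions on hydrogen) in a conductor-like polarizable continuum model of acetonitrile raises the barrier, counted from the separated molecules, by 6.6 kcal/mol. Changing the standard state as well leads to a barrier of 22.0 kcal/mol in free energy (low modes after Grimme, 1 M) above the separated molecules at ωB97M-V/def2-TZVP//B3LYP-D3(BJ)/ma-def2-SVP (with p functions on hydrogen) in a conductor-like polarizable continuum model of acetonitrile.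

What remains is the starting point of the count. For the second starting point the optimised structures yield a barrier of 23.1 kcal/mol in electronic energy above the complex of the two partners at ωB97M-V/def2-TZVP//B3LYP-D3(BJ)/ma-def2-SVP (with p functions on hydrogen) in a conductor-like polarizable continuum model of acetonitrile. The same saddle point then stands at a barrier of 22.2 kcal/mol in free energy (low modes after Grimme, 1 M) above the complex of the two partners at ωB97M-V/def2-TZVP//B3LYP-D3(BJ)/ma-def2-SVP (with p functions on hydrogen) in a conductor-like polarizable continuum model of acetonitrile. At the level of the geometries, counted from the complex of the two partners the barrier in electronic energy at B3LYP-D3(BJ)/ma-def2-SVP (with p functions on hydrogen) in a conductor-like polarizable continuum model of acetonitrile is 4.5 kcal/mol higher than counted from the separated molecules. One caution: in a basis of this size each partner borrows the other's basis functions once the two are close, which lowers the complex and the transition state by a few kcal/mol against the separated molecules (basis-set superposition).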